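What sits on and next to the reacting atoms, as drawn? Take the tert-butyl member, `[CH3:6]/[CH:1]=[CH:8]\[C:2](=[O:5])C(C)(C)C`. C2 bears the carbonyl oxygen O5 and the tert-butyl group, and from C2 a chain runs through C8 and C1 to the methyl carbon C6, which carries H6. The three other members, `[CH3:6]/[CH:1]=[CH:8]\[C:2](=[O:5])C#N`, `[CH3:6]/[CH:1]=[CH:8]\[C:2](=[O:5])c1ccccc1` and `[CH3:6]/[CH:1]=[CH:8]\[C:2](=[O:5])c1ccc([N+](=O)[O-])cc1`, carry the same chain and the same O5. Only the group on C2 differs: a cyano group, a phenyl group and a 4-nitrophenyl group, in that order.

What must happen to these atoms? The drawn reaction of the tert-butyl member answers that: `CC(C)(C)[C:2](/[CH:8]=[CH:1]\[CH3:6])=[O:5]>>CC(C)(C)/[C:2](=[CH:8]/[CH:1]=[CH2:6])[OH:5]`. H6-C6 breaks and H6-O5 forms in the same step. In the same drawing C2-O5 and C1-C8 each drop to a single bond, while C8-C2 and C6-C1 each rise to a double bond. The other three members change the same atoms in the same way.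

Where does the varied group stand relative to all this? C2 is bonded directly to O5, the atom that receives H6, and three bonds separate C2 from C6, the atom that gives H6 up. How do the members sort as drawn? The phenyl and 4-nitrophenyl members join C2 through a ring carbon, and they differ only by the nitro group on the ring carbon opposite that point of attachment. The tert-butyl member joins C2 through a carbon bearing three methyl groups, and the cyano member joins it through the carbon of a carbon-nitrogen triple bond.

The forecaster reasoned that the group on C2 would govern the barrier through what it does to the carbonyl and to the forming dienol. The forecaster argued that a group destabilising the carbonyl and stabilising the new carbon-carbon double bond would lower the barrier. The forecaster expected that the cyano member would have the lowest barrier, because that group would make the carbonyl unusually high in energy and would conjugate with the dienol. The 4-nitrophenyl member should come next, since its ring would draw electrons from the carbonyl and still conjugate with the dienol. The phenyl member should come third, since it would conjugate with the ketone and stabilise it without that extra pull. The tert-butyl member should have the highest barrier, since its group would stabilise the ketone by donation, would offer the dienol no conjugation and would hinder the compact cyclic transition state by its size.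

What has to be known to test such a ranking? Four barriers, each counted in the same way and each from the same method. Before the first of them comes in, the convention: unless the sentence names something else, read every energy as electronic energy at ωB97M-V/def2-TZVP on geometries from B3LYP-D3(BJ)/def2-SVP in the gas phase and every barrier as measured from the reactant at its lowest located minimum.

The blind forecast that the barriers would rise in the order the cyano member, the 4-nitrophenyl member, the phenyl member and the tert-butyl member stays open: the calculation does not settle it: in rising order of the barrier in electronic energy above the reactant at its lowest located minimum at ωB97M-V/def2-TZVP//B3LYP-D3(BJ)/def2-SVP in the gas phase: the 4-nitrophenyl member, 30.0 kcal/mol, and the phenyl member, 30.4 kcal/mol, and the cyano member, 30.5 kcal/mol, and the tert-butyl member, 30.5 kcal/mol, about the same.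

How wide is the whole spread, and does it depend on the method? The series spans a range of 0.5 kcal/mol between the lowest and the highest value of the barrier in electronic energy above the reactant at its lowest located minimum at ωB97M-V/def2-TZVP//B3LYP-D3(BJ)/def2-SVP in the gas phase in the series. Beside that stands a range of 1.1 kcal/mol between the lowest and the highest value of the barrier in electronic energy above the reactant at its lowest located minimum at B3LYP-D3(BJ)/def2-SVP in the gas phase in the series.

With the barriers in hand, what else changes from member to member? One quantity at a time, starting with the energy of the product against the reactant.

In rising order of the reaction energy in electronic energy between the reactant and the product, each at its lowest located minimum at ωB97M-V/def2-TZVP//B3LYP-D3(BJ)/def2-SVP in the gas phase: the cyano member, 5.7 kcal/mol; the 4-nitrophenyl member, 8.9 kcal/mol, and the tert-butyl member, 9.5 kcal/mol, and the phenyl member, 9.9 kcal/mol, about the same.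

Next come the charges, and the terms need fixing before they are used: bond orders are Wiberg bond orders in the IAO basis and charges are IAO charges, at B3LYP-D3(BJ)/def2-SVP. Where is it worth looking? O5 receives H6, so O5 comes up for inspection here. In rising order of the charge on O5 at the transition state: the phenyl member, -0.44 e, and the tert-butyl member, -0.44 e, and the 4-nitrophenyl member, -0.43 e, about the same; the cyano member, -0.40 e. The atom that gives H6 up is C6, and there the calculation has -0.46 e on C6 at the transition state of the tert-butyl member and -0.43 e on C6 at the transition state of the cyano member. The two members with a ring on C2 stand at -0.45 e on C6 at the transition state of the phenyl member and -0.44 e on C6 at the transition state of the 4-nitrophenyl member.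

One question stays open: how far have H6-C6 and H6-O5 come at the saddle point, and how evenly? The two forming and breaking bonds have made 53% of their change in bond order on average at the transition state of the tert-butyl member, and the two forming and breaking bonds have made 52% of their change in bond order on average at the transition state of the cyano member. For the two members with a ring on C2, the two forming and breaking bonds have made 53% of their change in bond order on average at the transition state of the phenyl member, and the two forming and breaking bonds have made 52% of their change in bond order on average at the transition state of the 4-nitrophenyl member. Evenness has its own measure, and the computed structures give a synchronicity of 0.96 at the transition state of the tert-butyl member and a synchronicity of 0.95 at the transition state of the cyano member. The remaining pair gives a synchronicity of 0.96 at the transition state of the phenyl member and a synchronicity of 0.96 at the transition state of the 4-nitrophenyl member. Where, then, does the saddle point stand on the path? The transition state is central in all four members.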